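Take the bonds in this reaction, `CCC(=O)[C@@H:1]1C[CH:9]=[CH:6][CH:2]=[CH:8]1>>CCC(=O)[C:1]1=[CH:8][CH:2]=[CH:6][CH2:9]C1`: H1-C9 has to form and H1-C1 has to break. The step drawn here, read from left to right, is a [1,5]-sigmatropic hydrogen shift.

Now, what are the two molecules? Both are six-membered carbon rings, and both carry a propanoyl group, which is a ketone with an ethyl group on its carbonyl carbon. In the reactant that carbonyl carbon is bonded to C1. C1 is a ring carbon with four single bonds: one to H1, one to the propanoyl group, one to C8, and one to the ring's single unlabelled carbon, a methylene group. The drawing marks C1 as a stereocentre.

Where does H1 start, and where does it land? Walk round the ring from C1 and you pass C8, C2 and C6 and reach C9. That is a chain of five carbons, and H1 moves from one end of it to the other. Notice one more link: the methylene group is bonded to both C1 and C9, so the two ends of the chain are also joined through that one carbon.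

What happens to the double bonds? In the reactant you see two of them, one between C8 and C2 and one between C6 and C9, joined by the single bond C2-C6. In the same step that moves H1, C1-C8 rises to a double bond and C2-C6 rises to a double bond. C8-C2 drops to a single bond, and C6-C9 drops to a single bond. Count the result: the product again has two double bonds joined by one single bond, and the ring still has its six atoms.

And what do the reacting atoms bear? C8, C2 and C6 each bear one hydrogen on both sides of the arrow. C9 bears one hydrogen in the reactant and two in the product, the former H1 among them. C1 bears the propanoyl group on both sides. In the product C1 has three neighbours and carries no stereo mark, and its carbonyl group stands directly on the double bond C1-C8.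

Counted from the minimum at the reactant end of the path, the energies are electronic, at B3LYP-D3(BJ)/def2-SVP in the gas phase; how far a bond has come is measured by the share made of its change in Wiberg bond order from end to end of the path. 37.6 kcal/mol is the barrier, -7.1 kcal/mol the reaction energy. At the saddle point H1-C9 measures 1.54 Å (bond order 0.41) and H1-C1 measures 1.50 Å (bond order 0.43). 48%: so far, on the mean, the two forming and breaking bonds have come at the saddle point; over 508 steps of the class, computed alike, the median is 49%, and the middle eight tenths run from 47% to 51%: this step lies at the lower edge of that span, within a point of its end. These steps split at their median reaction energy, -3.4 kcal/mol: the half with the lower reaction energies has its saddle points at a median of 49%, the other half at 50%: within a point of each other: in this class the two halves do not part; this step is of the half with the lower reaction energies. Three classes computed alike, in the order of their median reaction energies, each with that median and with the median of how far the bonds have come at its saddle points: 65 steps of the kind a loss of carbon dioxide from a dioxazolone to an isocyanate (the Lossen type): -46.0 kcal/mol, 45%; 657 steps of the kind a 1,3-dipolar cycloaddition of a diazo compound to an alkene: -23.3 kcal/mol, 34%; this step's own class, 508 steps: -3.4 kcal/mol, 49%. Eight of ten or more of the steps of this step's class keep within 2 points of its median; allow for as much on a next step of the class. At the more reliable ωB97M-V/def2-TZVP the median reaction energy for the 1,3-dipolar cycloaddition of a diazo compound to an alkene would be about -31 kcal/mol in place of -23.3 kcal/mol.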